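How much does the barrier of this step depend on the kind of calculation, and what should I allow for on a next step of its class?

Start with the drawing: `C/[CH:4]=[C:2](N)/[CH:1]=[C:8](/N)O>>C[CH:4]1[C:8](N)(O)[CH:1]=[C:2]1N`. C8 carries an amino group and a hydroxyl group, C2 carries an amino group, C4 carries a methyl group and one hydrogen, and C1 carries one hydrogen. A class here gathers steps in which the same bonds change; in this step a carbon-carbon bond forms, a carbon-carbon single bond becomes a double bond and two carbon-carbon double bonds become single bonds; its fellow members are steps that start from one molecule, from a public data set, recomputed here. For the class it counts which bonds change and which of them share an atom, nothing else in the molecule; no member has more than 10 non-hydrogen atoms.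

The reactant is an open chain of five carbons and a diene: its two double bonds are C2-C4 and C8-C1, and the single bond C2-C1 joins them. The inner carbons of the diene are C2 and C1, and its ends are C4 and C8. The new bond C8-C4 forms between those two ends. C2-C1 rises to a double bond, while C8-C1 drops to a single bond and C2-C4 drops to a single bond. At the saddle point, the reacting atoms form a ring of four atoms. The product is a cyclobutene: its four-membered ring is new, and C8 and C4 now each bear four single bonds.

Geometries from B3LYP-D3(BJ)/def2-SVP; on them electronic energies in the gas phase, barriers from the minimum at the reactant end of the path. This step's barrier reads 41.9 kcal/mol at B3LYP/def2-SVP and 41.3 kcal/mol at B3LYP-D3(BJ)/def2-SVP, a move by -0.6 kcal/mol. Its class, 388 steps computed alike, has a median of -0.5 kcal/mol for that change, with eight of ten from -1.2 kcal/mol to +0.1 kcal/mol: this step lies inside that span. The class's median move is small, -0.5 kcal/mol, so it is the allowance that counts; what carries over to a next step computed alike is the barrier at B3LYP/def2-SVP plus the class's median, with an allowance of 0.7 kcal/mol, as an estimate of the barrier at B3LYP-D3(BJ)/def2-SVP: it held in eight of ten or more of these steps. Taken as it is, this step's barrier at B3LYP/def2-SVP misses the one at B3LYP-D3(BJ)/def2-SVP by 0.6 kcal/mol; with the median added it reads 41.4 kcal/mol and misses by 0.1 kcal/mol: within the allowance. This step belongs to the 388 steps counted.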